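`CC[C:5](C)=[C:9]=O.FC(F)[CH:8]=[O:4]>>CC[C@@:5]1(C)[C:9](=O)[O:4][C@@H:8]1C(F)F`

`C[C:5](Cl)=[C:9]=O.FC(F)[CH:8]=[O:4]>>C[C@@:5]1(Cl)[C:9](=O)[O:4][C@H:8]1C(F)F`

Taken from left to right as drawn, the one reaction is a [2+2] cycloaddition of a ketene with a carbonyl compound to a beta-lactone and so is the other.

Both reactions have the same aldehyde on the left-hand side, difluoroacetaldehyde, whose carbonyl carbon C8 carries a hydrogen and a difluoromethyl group and is doubly bonded to O4. Its partner in each reaction is a ketene, in which C5 is doubly bonded to C9 and carries a methyl group. In the ethyl member the other substituent on C5 is an ethyl group; in the chloro member it is a chlorine atom. On the right-hand side of each reaction stands a single molecule, built around a four-membered ring of C5, C9, O4 and C8. That side has two bonds that the left-hand side lacks: C5-C8 and C9-O4, the new bonds that close the ring. C5-C9 drops to a single bond, and C8-O4 drops to a single bond. The ethyl group and the chlorine atom are the one change between the members. On the left-hand side this group stands directly on C5, a ketene carbon whose bonds change. On the right-hand side it stands on the same atom, now a ring member bonded to C8 and C9.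

Lower means further towards the negative; at 1.0 kcal/mol or less apart, two reaction energies are too close to call; neither the kind of energy nor the level changes: each number is an electronic reaction energy at B3LYP-D3(BJ)/def2-SVP; structures are not part of the comparison: reactants and products are the gas-phase ones in both media; right-hand side less left-hand side, taken between the separate, relaxed molecules of the two sides: that is either member's reaction energy. In the gas phase the reaction energy of the ethyl member is -40.4 kcal/mol and that of the chloro member -42.7 kcal/mol: a difference of 2.3 kcal/mol, and the chloro member lies lower. The reaction energies in a conductor-like polarizable continuum model of toluene are -41.1 kcal/mol (the ethyl member) and -43.0 kcal/mol (the chloro member), so that the chloro member lies 1.9 kcal/mol lower. The chloro member's reaction energy less the ethyl member's equals the energy of an exchange on paper, in which the chloro member's reaction runs forwards and the ethyl member's backwards. The step from the gas phase to the conductor-like model of toluene changes the reaction energy of the ethyl member by -0.7 kcal/mol and that of the chloro member by -0.3 kcal/mol; that takes the difference from -2.3 kcal/mol to -1.9 kcal/mol: a change of 0.4 kcal/mol. In this class, where 461 pairs of 357 reactions are counted, by size, reaction energies shift by 0.2 kcal/mol in the median and differences change by 0.2 kcal/mol; eight in ten differences change by no more than 0.4 kcal/mol; 393 pairs can be ranked in the gas phase, and in the conductor-like model of toluene the ranking is unchanged in 387, reversed in none and lost, as too close, in 6; this pair is part of that count. For one more pair from the class, the difference in the conductor-like model of toluene can be put equal to the one in the gas phase, a rule that is off by 0.4 kcal/mol or less eight times out of ten; the ranking is kept in 387 of 393 ranked pairs; here the difference is no steadier than a single reaction energy, whose median shift is 0.2 kcal/mol against 0.2 kcal/mol; the accuracy of the continuum model is not what these counts test. The rule, applied to this pair, misses by 0.4 kcal/mol, within the 0.4 kcal/mol allowed; and the chloro member keeps the lower reaction energy from the gas phase to the conductor-like model of toluene.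

How often such an estimate holds was counted on some computed cases of the class; for further cases it may hold less often.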